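`c1ccc([C:3]#[N+:8][S-:4])cc1.[CH:9]#[CH:7]`

Two bonds have to form, C3-C9 and S4-C7, and no bond has to break. C3-N8 and C9-C7 stay in place: each is drawn as a triple bond in the reactants, `[S-:4][N+:8]#[C:3]c1ccccc1` and `[CH:9]#[CH:7]`, and each is a ring bond in the product, `c1ccc(-[c:3]2[cH:9][cH:7][s:4][n:8]2)cc1`. S4 is already bonded to N8 in the first reactant, so the chain of C3, N8 and S4 needs only C7 and C9 to close. The product ring has five members: C3, N8, S4, C7 and C9. C3 carries the phenyl group on both sides of the step.

The saddle point and the minima on both sides were optimised at B3LYP-D3(BJ)/def2-SVP, and every other level here is a single point on those geometries. How high is the barrier at the geometry's own level? The level is B3LYP-D3(BJ)/def2-SVP in the gas phase and the energies are given in electronic energy, unless something else is named; a barrier is counted from the separated molecules. The calculation finds a 6.5 kcal/mol barrier in electronic energy above the separated molecules at B3LYP-D3(BJ)/def2-SVP in the gas phase.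

What lies between the two sides of the step? Reactants and product stand apart by a reaction energy of -82.3 kcal/mol in electronic energy between the separate, relaxed molecules of the two sides at B3LYP-D3(BJ)/def2-SVP in the gas phase.

What does a single point at B3LYP/def2-SVP give for this saddle point? The step now has a 12.3 kcal/mol barrier in electronic energy above the separated molecules at B3LYP/def2-SVP//B3LYP-D3(BJ)/def2-SVP in the gas phase. For the two sides, the numbers come to a reaction energy of -76.2 kcal/mol in electronic energy between the separate, relaxed molecules of the two sides at B3LYP/def2-SVP//B3LYP-D3(BJ)/def2-SVP in the gas phase. And how far apart do these two barriers stand? Going from B3LYP-D3(BJ)/def2-SVP to B3LYP/def2-SVP//B3LYP-D3(BJ)/def2-SVP, in electronic energy in the gas phase, raises the barrier, counted from the separated molecules, by 5.8 kcal/mol.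

One level remains, again a single point on the same structures. What does it give for the barrier? This single point yields an 11.8 kcal/mol barrier in electronic energy above the separated molecules at ωB97X-D/def2-TZVP//B3LYP-D3(BJ)/def2-SVP in the gas phase. Reactants and product then stand apart by a reaction energy of -86.6 kcal/mol in electronic energy between the separate, relaxed molecules of the two sides at ωB97X-D/def2-TZVP//B3LYP-D3(BJ)/def2-SVP in the gas phase. What is the shift against the geometry's own level? Going from B3LYP-D3(BJ)/def2-SVP to ωB97X-D/def2-TZVP//B3LYP-D3(BJ)/def2-SVP, in electronic energy in the gas phase, raises the barrier, counted from the separated molecules, by 5.3 kcal/mol.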